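Study note, written for later. The forecaster could see the drawn structures and the list of bonds that change, and it could see no number from the calculation. As drawn, the reaction is `O=C(C)OC[C@@H]1[C@H]([C@H]([C@H](n2c(Cl)nc3[c:3]([Cl:7])c(c(Cl)cc23)Cl)O1)OC(C)=O)OC(C)=O.c1c[c:5](ccc1)[O-:8]>>CC(O[C@@H]1[C@H](OC(=O)C)[C@@H](COC(C)=O)O[C@H]1n1c(Cl)nc2[c:3]([O:8][c:5]3ccccc3)c(c(cc21)Cl)Cl)=O.[Cl-:7]`.

The substrate has a five-membered sugar ring with three acetate groups. That ring is joined through nitrogen to a fused benzimidazole system with four chlorines, one on the imidazole part and three on the benzene part. C3 bears Cl7, and its ring neighbours are a chlorine-bearing carbon and the ring-fusion carbon bonded to the imidazole nitrogen that has no sugar on it. The phenoxide carries its negative charge on O8, and O8 is bonded to C5 of the phenyl ring. C3-O8 forms and C3-Cl7 breaks. In the product, C3 carries O8, and chloride has left. The drawing shows an attack of an anionic nucleophile at a halogen-bearing aromatic carbon.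

The forecaster judged the phenoxide a soft, delocalised oxygen nucleophile of moderate strength. The forecaster reasoned that the ring lacked a nitro-type acceptor. It reasoned that activation would come only from the other chlorines and the imidazole part. The forecaster thought the negative charge could spread onto the chlorinated positions and partly into the azole. The forecaster inferred its barrier from that weak activation and the delocalised nucleophile. The forecaster expected the forming carbon-oxygen bond at the saddle point to be clearly longer than in the product. It judged chloride a good leaving group. It reasoned that the expulsion of chloride should have begun but should not be far advanced, so C3-Cl7 should be stretched from its length in the reactant.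

The energies and structures are those of a neural network potential named OrbMol v2. For these notes, the zero is the complex of the two partners, with gas-phase electronic energy, except where stated.

Overall, the step has a -29.5 kcal/mol reaction energy from the first minimum to the last, the products staying together as one complex. How large is the barrier? The step has a barrier that comes to 16.0 kcal/mol. The blind guess of 20.0 kcal/mol for the barrier came out 4.0 kcal/mol too high. The path began from a single starting conformer.

Now the bonding at the transition state. Bond orders (Wiberg) and charges were computed with GFN2-xTB. The calculation finds a C3-O8 bond order of 0.45 in the transition structure, a C3-Cl7 bond order of 0.94 and a C5-O8 bond order of 1.20. As for the two partners, the phenoxide has given up charge at the transition state, and the substrate has taken up charge at the saddle point.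

Next, the distances, with the new bond up. The optimised structures place C3-O8 measuring 1.37 Å at the product end beside a C3-O8 distance of 1.85 Å at the saddle. The forecast of 1.82 Å for C3-O8 lay 0.03 Å too short.

That leaves the chlorine. The reactant has C3-Cl7 of length 1.72 Å in the path's first minimum, and the saddle point has C3-Cl7 at 1.77 Å in the transition structure. The forecast of 2.05 Å for C3-Cl7 lay 0.28 Å too long. The potential was trained to match ωB97M-V with def2-TZVPD. To match DFT on like steps, the energy of the saddle point was lowered by three tenths of a kcal/mol.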